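Bonds to make and break, by label, for this one: `C[C:4]1=[C:9](c2ccc(C(F)(F)F)cc2)[CH2:2][O:8][S@@:6](=O)[CH2:7]1>>C[C:4]([C:9](c1ccc(C(F)(F)F)cc1)=[CH2:2])=[CH2:7].O=[S:6]=[O:8]`. As drawn, from left to right, this step is a retro-hetero-Diels-Alder loss of sulfur dioxide from a sultine to a diene. The ring of the sultine has six atoms as drawn, in the sequence C4, C9, C2, O8, S6, C7. C4-C9 is the one double bond in that ring. C4 bears a methyl group. C9 bears a phenyl ring with the trifluoromethyl group in its para position. C2 and C7 are both methylene carbons, C2 bonded to O8 and C7 bonded to S6. O8 is the ring oxygen, singly bonded to C2 and to S6. S6 carries a second oxygen outside the ring, doubly bonded and without an atom label, and the drawing gives S6 a defined configuration. Two bonds break: C7-S6 breaks, and C2-O8 breaks. C7-C4 rises to a double bond. C9-C2 rises to a double bond. C4-C9 drops to a single bond. O8-S6 rises to a double bond. No bond forms between atoms that were unbonded in the reactant: these last four changes are changes of order. The ring is gone, leaving an open diene with the methyl group on C4, the aryl group on C9 and methylene ends at C7 and C2, plus a separate sulfur dioxide built on S6. In the calculation the transition state has the reacting atoms in a ring of six atoms, and its shape is endo. Barriers from the reactant at its lowest located minimum, in electronic energy, in the gas phase, on geometries optimised at B3LYP-D3(BJ)/def2-SVP. This step's barrier is 17.9 kcal/mol at B3LYP-D3(BJ)/def2-SVP and 14.6 kcal/mol at B3LYP-D3(BJ)/def2-TZVP: it moves by -3.3 kcal/mol. Eight of ten of the 96 steps of its class computed alike show a move between -5.3 kcal/mol and -3.3 kcal/mol, with a median of -4.7 kcal/mol: this step lies at the upper edge of that span. For a next step of this class computed alike: add the class's median to the barrier at B3LYP-D3(BJ)/def2-SVP and allow for 1.4 kcal/mol: in eight of ten or more of these steps the sum lay that near the barrier at B3LYP-D3(BJ)/def2-TZVP. For this step the sum is 13.2 kcal/mol and the barrier at B3LYP-D3(BJ)/def2-TZVP 14.6 kcal/mol: 1.4 kcal/mol apart, within the allowance; with nothing added the two barriers lie 3.3 kcal/mol apart; this step is itself among the 96 steps counted.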